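Which bonds change in `C[C:4]#[N+:2][CH-:6]/[C:7](C)=[N:1]/c1ccncc1>>C[c:4]1[n:2][cH:6][c:7](C)[n:1]1-c1ccncc1`, and what does the choice of calculation do to the barrier of this step?

The bond to be made is C4-N1; the bonds to be reduced in order are C4-N2 and C7-N1, and C6-C7 is to gain order. The step drawn here, read from left to right, is a ring closure of a C-imidoyl nitrile ylide to an imidazole.

Read the reactant along its chain. C4 carries a methyl group and is triple-bonded to N2, which bears the formal positive charge. N2 is joined to C6, a carbon with one hydrogen and the formal negative charge. C6 is singly bonded to C7, which carries another methyl group and is double-bonded to N1. N1 carries a pyridine ring, attached through the carbon opposite the ring nitrogen. The atoms of that six-membered ring carry no labels, and none of its bonds stands among those that change. The chain therefore runs from C4 to N1, with a methyl group on C4 and the pyridine ring on N1.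

Now the changes. C4-N1 forms and joins the two ends of the chain. No bond breaks outright: the other three change their order. In a drawing of the product with localised double bonds, C4-N2 is a double bond where the reactant has a triple bond, C6-C7 rises to a double bond, and C7-N1 drops to a single bond.

The product, `C[c:7]1[cH:6][n:2][c:4](C)[n:1]1-c1ccncc1`, holds a new five-membered ring with two nitrogen atoms. In it C4 bears N1 as a new neighbour beside N2 and its methyl group, and neither N2 nor C6 carries a formal charge.

On geometries from B3LYP-D3(BJ)/def2-SVP throughout: electronic energies in the gas phase, with barriers from the reactant at its lowest located minimum. This step's barrier reads 2.3 kcal/mol at B3LYP/def2-SVP and 1.2 kcal/mol at B3LYP-D3(BJ)/def2-SVP, a move by -1.1 kcal/mol. Eight of ten of the 40 steps of its class computed alike show a move between -1.3 kcal/mol and 0.0 kcal/mol, with a median of -0.9 kcal/mol: this step lies inside that span. A next step of this class computed alike: its barrier at B3LYP/def2-SVP plus the class's median, give or take 0.9 kcal/mol, is what to expect at B3LYP-D3(BJ)/def2-SVP: it held in eight of ten or more of these steps. For this step the sum is 1.4 kcal/mol and the barrier at B3LYP-D3(BJ)/def2-SVP 1.2 kcal/mol: 0.2 kcal/mol apart, within the allowance; with nothing added the two barriers lie 1.1 kcal/mol apart; this step is one of the 40 steps counted.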